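The forecaster thought at once of a sigmatropic shift of an allyl vinyl ether. I start from the same place, with `CO[Si](OC)(OC)/[CH:8]=[CH:9]/[CH2:3][O:7][CH:6]=[CH2:5]` in front of me. I read the labels before anything else. O7 is joined to C3 and to C6. C6 carries a double bond to C5. C3 is joined to C9, and C9 carries a double bond to C8. The trimethoxysilyl group stands on C8. The product is `CO[Si](OC)(OC)[C@H:8]([CH2:5][CH:6]=[O:7])[CH:9]=[CH2:3]`. What has to happen? C5-C8 forms. O7-C3 breaks. C6-O7 rises to a double bond, and the aldehyde is there. C3-C9 rises to a double bond, and a vinyl end is there. C5-C6 drops to a single bond. C9-C8 drops to a single bond. The reacting atoms close a ring of six atoms at the saddle point, and its shape is a chair.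

Now the forecaster's reasoning, step by step. The forecaster pictured a little positive charge spread over the allylic carbons at the saddle point. It reasoned that the carbon-oxygen bond would give way ahead of the carbon-carbon bond. The forecaster thought of the silyl group as a mild donor that could take up some of that charge. It reasoned that the group would cost next to nothing in space in the chair. The forecaster concluded that the barrier should lie somewhat below that of the unsubstituted parent ether. For the geometry, the forecaster expected a stretched breaking bond beside a forming bond that would still be long. It reasoned that silicon on C8 should leave the new bond a touch longer again. The forecaster judged that the bond orders would stand about midway, so it expected a central transition state.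

I commit to that and turn to the calculation. I take geometry before energy. The optimised saddle point carries a single imaginary frequency of 429i cm-1. The new carbon-carbon contact comes next, and the structure has a C5-C8 distance of 2.36 Å at the transition state. For reference, the path ends with a C5-C8 distance of 1.54 Å at the product end of the path. On that contact, the blind forecast of 2.32 Å for C5-C8 at the transition state is 0.04 Å shorter than the calculated value and counts as a hit. Then the ether bond. It begins with an O7-C3 distance of 1.42 Å at the reactant end of the path, and at the top I find an O7-C3 distance of 1.92 Å at the transition state. The forecast of 1.92 Å for O7-C3 is exactly the calculated value and counts as a hit.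

How far have the two bonds come? I need a convention here: by bond order is meant the Wiberg bond order in the IAO basis, by charge the IAO charge, at B3LYP-D3(BJ)/def2-SVP. The forming bond shows a bond order of 0.31 for C5-C8 at the transition state, and the breaking one a bond order of 0.44 for O7-C3. As progress, C5-C8 has made 31% of its change in bond order, and O7-C3 has made 54% of its change in bond order. I note the mean too: on average the two forming and breaking bonds stand at 42% of their change in bond order. Where does that put the saddle point along the way? The blind forecast that the transition state would be central holds: this is a central transition state.

Only the energy is left. Its convention has to be said once: the level is ωB97M-V/def2-TZVP//B3LYP-D3(BJ)/def2-SVP in the gas phase and the energies are given in enthalpy, unless something else is named; a barrier is counted from the reactant at its lowest located minimum. The overall change is a reaction energy of -16.7 kcal/mol in enthalpy between the separate, relaxed molecules of the two sides at ωB97M-V/def2-TZVP//B3LYP-D3(BJ)/def2-SVP in the gas phase. The climb to the chair comes out as a barrier of 30.8 kcal/mol in enthalpy above the reactant at its lowest located minimum at ωB97M-V/def2-TZVP//B3LYP-D3(BJ)/def2-SVP in the gas phase. As to that height, the blind forecast of 27.5 kcal/mol for the barrier in enthalpy above the reactant at its lowest located minimum at ωB97M-V/def2-TZVP//B3LYP-D3(BJ)/def2-SVP in the gas phase lies 3.3 kcal/mol under the calculated value.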